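Start with the carbon in the middle of the starting material, `CC(C)C/[C:2](=[N:6]\C)[N:8]=[N+:7]=[N-:3]`. C2 carries an isobutyl group, attached through its methylene carbon, and the branching carbon of that group stands one atom away from C2. C2 also has a double bond to N6 and a single bond to N8. N6 carries a methyl group, and its only other neighbour is C2. N8 is the attached end of the azide group, a run of three nitrogens, N8, N7 and N3, with the plus charge drawn on N7 and the minus charge on N3. Read along the backbone, this gives a chain of five atoms: N6, C2, N8, N7, N3. The methyl-bearing nitrogen sits at one end and the bare terminal nitrogen at the other.

One molecule goes in and one comes out, with the same atoms, and nothing leaves. The new bond is N6-N3, which joins the two ends of the chain and closes the ring. Drawing the product with alternating bonds, N6-C2 and N8-N7 drop to single bonds and C2-N8 rises to a double bond. The separated charges of the azide group are gone from the drawn product.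

The product, `CC(C)C[c:2]1[n:6](C)[n:3][n:7][n:8]1`, is a tetrazole, with a five-membered ring of one carbon and four nitrogens. Both groups stay where they started. The isobutyl group remains on C2, the one ring carbon, and the methyl group remains on N6, now a ring nitrogen between C2 and N3. N3, N7 and N8 carry no groups, and the ring runs on from N3 through N7 and N8 back to C2.

This reaction's class has a card, which rests on 34 reactions of our own computing; each is, as drawn, an azide-tetrazole ring closure, and has a path that joins its two ends; all of them start from an N-methylimidoyl azide. Energies are electronic energies at ωB97M-V/def2-TZVP//B3LYP-D3(BJ)/def2-SVP in the gas phase; a barrier counts from the minimum at the reactant end of the path. On the card the middle eight tenths of the barriers run from 13.6 kcal/mol to 14.0 kcal/mol, around a median of 13.8 kcal/mol. As an estimate for a member left out, the median of the others has a mean absolute error of 0.2 kcal/mol; for 100% of the members it lies within two kcal/mol. For this reaction the estimate, the median of the other members, is 13.8 kcal/mol. Its calculated barrier is 13.7 kcal/mol. Against the card's middle eight tenths this barrier lies at the span's lower edge. The estimate came out 0.1 kcal/mol too high, a miss about as large as the card's mean error of 0.2 kcal/mol. At the saddle point, N6-N3: between 2.18 Å and 2.20 Å in eight of ten of the card's reactions, 2.19 Å by the card's estimate, 2.19 Å in the calculation. The saddle point is early, judged by how far the bond changes have come.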